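`O=C1CC[N+:9](=[CH2:2])[N-:6]1.CC(C)(C)[C:8]#[CH:7]>>CC(C)(C)[C:8]1=[CH:7][N:6]2C(=O)CC[N:9]2[CH2:2]1`

`O=C1CC[N+:9](=[CH2:2])[N-:6]1.C[Si](C)(C)[C:8]#[CH:7]>>C[Si](C)(C)[C:8]1=[CH:7][N:6]2C(=O)CC[N:9]2[CH2:2]1`

Each of the two reactions drawn here, read from left to right, is a 1,3-dipolar cycloaddition of an azomethine imine to an alkyne.

The tert-butyl member and the trimethylsilyl member share one azomethine imine, `[CH2:2]=[N+:9]1CCC(=O)[N-:6]1`. Its ring has five members: a carbonyl carbon, two methylene carbons and two adjacent nitrogen atoms. N9 bears the positive charge and a double bond to the exocyclic methylene carbon C2; N6 bears the negative charge and is bonded to the carbonyl carbon. The partner in each member is a terminal alkyne, with a hydrogen on C7 and a substituent on C8. In both reactions two bonds form, C2-C8 and N6-C7, and no bond breaks. C2-N9 drops to a single bond, and the C8-C7 triple bond is drawn as a double bond in the products. The one group that is changed stands on C8: a tert-butyl group, attached through its central carbon, in the tert-butyl member, and a trimethylsilyl group, attached through silicon, in the trimethylsilyl member. This group sits directly on a reacting atom, C8, which gains the new bond to C2. Each product is a bicycle: two five-membered rings share the nitrogen-nitrogen bond. The new ring runs through C2, C8, C7, N6 and N9 and holds the double bond between C8 and C7; the original ring keeps the carbonyl group, attached to N6.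

Both members' barriers are counted from the separated molecules; two barriers that lie 1.0 kcal/mol or less apart count as too close to call; no structure is optimised anew for either level: the geometries are those of B3LYP-D3(BJ)/def2-SVP; all barriers here are electronic energies in the gas phase.

At B3LYP/def2-SVP one finds a barrier of 16.0 kcal/mol for the tert-butyl member and of 12.6 kcal/mol for the trimethylsilyl member; the gap is 3.4 kcal/mol, and the lower barrier is the trimethylsilyl member's.

For the tert-butyl member the barrier at B3LYP-D3(BJ)/def2-SVP is 7.2 kcal/mol, for the trimethylsilyl member it is 3.6 kcal/mol; the trimethylsilyl member's is the lower by 3.6 kcal/mol.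

The tert-butyl member's barrier moves by -8.8 kcal/mol from B3LYP/def2-SVP to B3LYP-D3(BJ)/def2-SVP, the trimethylsilyl member's by -9.0 kcal/mol; with its sign, as the trimethylsilyl member's barrier less the tert-butyl member's, the gap reads -3.4 kcal/mol and then -3.6 kcal/mol: a move of 0.2 kcal/mol.

For the 147 pairs counted in this class, which 168 reactions make up, 8.2 kcal/mol is the median size of a barrier's move and 0.5 kcal/mol that of a gap's; eight of ten gaps move by 0.9 kcal/mol or less; the order that is called at B3LYP/def2-SVP, in 104 pairs, stands at B3LYP-D3(BJ)/def2-SVP in 94, is turned round in none and is too close to call in 10; the class's count takes in this pair too.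

With a further pair of the class in view, the gap at B3LYP/def2-SVP carries over to B3LYP-D3(BJ)/def2-SVP as it is, within 0.9 kcal/mol in eight cases of ten; against a gap's 0.5 kcal/mol, a barrier's own median move is 8.2 kcal/mol: twice as much or more; these numbers are on the change of level alone, not on how true either level is.

For this pair the gap's move is 0.2 kcal/mol: within the 0.9 kcal/mol that covers eight cases of ten; the order of the two holds, with the trimethylsilyl member the lower at B3LYP/def2-SVP as at B3LYP-D3(BJ)/def2-SVP.

How often such an estimate holds was counted on some computed cases of the class; for further cases it may hold less often.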